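`O=[C:5]1[CH:8]=[C:6](C(F)(F)F)[C@H:4]1c1ccncc1`

The reactant is a four-membered ring of C5, C8, C6 and C4. C5 carries the carbonyl oxygen, C8 one hydrogen, C6 the trifluoromethyl group, and C4 a pyridyl ring and one hydrogen. The step as drawn is `O=[C:5]1[CH:8]=[C:6](C(F)(F)F)[C@H:4]1c1ccncc1>>O=[C:5]=[CH:8]/[C:6](C(F)(F)F)=[CH:4]\c1ccncc1`. The step drawn here, read from left to right, is an electrocyclic ring opening of a cyclobutenone to a vinylketene. In it C5-C4 breaks, C6-C4 rises to a double bond, C8-C6 drops to a single bond and C5-C8 rises to a double bond. In the product C5 is the central carbon of the ketene, and the pyridyl ring stays on C4.

The forecaster mistakenly reasoned that the pyridyl ring on C4 would turn outward during the opening, though in the step as drawn the pyridyl turns inward, ending cis to C8. It reasoned that this ring would begin to overlap with the developing C6-C4 double bond, and it expected a barrier somewhat under that of the unsubstituted cyclobutenone. The forecaster argued that opening the small ring and gaining conjugation would roughly balance the cost of forming the ketene and losing a sigma bond. It expected a reaction energy slightly on the uphill side.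

For the energies that follow, the level is ωB97M-V/def2-TZVP//B3LYP-D3(BJ)/def2-SVP in the gas phase and the energies are given in electronic energy, unless something else is named; a barrier is counted from the reactant at its lowest located minimum. The saddle point of the ring opening carries a 27.7 kcal/mol barrier in electronic energy above the reactant at its lowest located minimum at ωB97M-V/def2-TZVP//B3LYP-D3(BJ)/def2-SVP in the gas phase. The blind forecast of 27.0 kcal/mol for the barrier in electronic energy above the reactant at its lowest located minimum at ωB97M-V/def2-TZVP//B3LYP-D3(BJ)/def2-SVP in the gas phase came out 0.7 kcal/mol too low, which counts as a hit.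

This is one way of quoting the saddle point among several. The first correction yields a 26.0 kcal/mol barrier in electronic energy with zero-point energy above the reactant at its lowest located minimum at ωB97M-V/def2-TZVP//B3LYP-D3(BJ)/def2-SVP in the gas phase. The thermal terms then lead to a 26.0 kcal/mol barrier in enthalpy above the reactant at its lowest located minimum at ωB97M-V/def2-TZVP//B3LYP-D3(BJ)/def2-SVP in the gas phase. The free energy enters as a 26.1 kcal/mol barrier in free energy (harmonic, 1 atm) above the reactant at its lowest located minimum at ωB97M-V/def2-TZVP//B3LYP-D3(BJ)/def2-SVP in the gas phase. Under the other standard state the harmonic route comes to a 26.1 kcal/mol barrier in free energy (harmonic, 1 M) above the reactant at its lowest located minimum at ωB97M-V/def2-TZVP//B3LYP-D3(BJ)/def2-SVP in the gas phase. The treatment of low modes after Grimme places each vibration's entropy between that of a harmonic oscillator and that of a free rotor, closer to the rotor the softer the vibration, while zero-point energy and enthalpy stay harmonic. That treatment gives a 26.1 kcal/mol barrier in free energy (low modes after Grimme, 1 atm) above the reactant at its lowest located minimum at ωB97M-V/def2-TZVP//B3LYP-D3(BJ)/def2-SVP in the gas phase. Its counterpart under the other standard state is a 26.1 kcal/mol barrier in free energy (low modes after Grimme, 1 M) above the reactant at its lowest located minimum at ωB97M-V/def2-TZVP//B3LYP-D3(BJ)/def2-SVP in the gas phase.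

The count has a second possible zero, which yields a 27.7 kcal/mol barrier in electronic energy above the minimum at the reactant end of the path at ωB97M-V/def2-TZVP//B3LYP-D3(BJ)/def2-SVP in the gas phase.

Where the step leads is the remaining question. The step closes with a reaction energy of -5.2 kcal/mol in electronic energy between the minima at the two ends of the path at ωB97M-V/def2-TZVP//B3LYP-D3(BJ)/def2-SVP in the gas phase. The geometry method records a reaction energy of -8.2 kcal/mol in electronic energy between the minima at the two ends of the path at B3LYP-D3(BJ)/def2-SVP in the gas phase. A further count reaches a reaction energy of -5.5 kcal/mol in electronic energy between the separate, relaxed molecules of the two sides at ωB97M-V/def2-TZVP//B3LYP-D3(BJ)/def2-SVP in the gas phase. The blind forecast of 2.0 kcal/mol for the reaction energy in electronic energy between the separate, relaxed molecules of the two sides at ωB97M-V/def2-TZVP//B3LYP-D3(BJ)/def2-SVP in the gas phase came out 7.5 kcal/mol too high.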